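How far along its path does the saddle point of this step lie, and does the step stand with the others of its class?

Let us start at the reactant end of the path, where every bond is as drawn, and write the whole change down: `CC(C)O[C:9]1=[C:7](C(F)(F)F)[O:5][C:4](=[O:1])[C:6]1=[O:3]>>CC(C)O[C:9]([C:7](C(F)(F)F)=[O:5])=[C:6]=[O:3].[C-:4]#[O+:1]`. As drawn, from left to right, this step is a loss of carbon monoxide from a furan-2,3-dione to an alpha-oxoketene.

Take the reactant, `CC(C)O[C:9]1=[C:7](C(F)(F)F)[O:5][C:4](=[O:1])[C:6]1=[O:3]`, atom by atom. It holds a ring of five atoms: C9, C7, O5, C4 and C6, closed by the bond from C6 back to C9. Two ring carbons stand side by side as carbonyl carbons: C4 carries O1 and C6 carries O3, each by a double bond. The other two ring carbons, C9 and C7, are joined by a double bond, and O5, the one oxygen in the ring, links C7 to C4.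

Each end of that carbon-carbon double bond bears a group. C9 carries an isopropoxy group through its oxygen, and C9 is also the neighbour of the carbonyl carbon C6. C7 carries a trifluoromethyl group, three fluorine atoms on one carbon, and C7 is also the neighbour of the ring oxygen O5. Both groups stay whole through the step.

Now read across the arrow. Two ring bonds break, O5-C4 and C4-C6. These are the two bonds that hold C4 in the ring, so C4 leaves with O1 as carbon monoxide, `[C-:4]#[O+:1]`, drawn with a triple bond between the two atoms, a formal minus on C4 and a formal plus on O1.

What remains is an open chain, `CC(C)O[C:9]([C:7](C(F)(F)F)=[O:5])=[C:6]=[O:3]`. O5 is now bonded to C7 alone, and O5-C7 rises to a double bond, which makes C7 a ketone carbon bearing the trifluoromethyl group. C9-C7 drops to a single bond. C6-C9 rises to a double bond, and C6 now stands between C9 and O3 as the central carbon of the ketene, with the isopropoxy group on C9. No bond forms between atoms that were apart; all the other changes are changes of order in bonds already present.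

How far have O5-C4 and C4-C6 come at the saddle point, and where does that stand among steps of this class?

At B3LYP-D3(BJ)/def2-SVP in the gas phase: electronic energies, counted from the minimum at the reactant end of the path; a bond's progress is the share made of its change in Wiberg bond order between the path's two ends. The barrier comes to 30.4 kcal/mol, the reaction energy to +22.4 kcal/mol. At the saddle point O5-C4 measures 2.19 Å (bond order 0.18) and C4-C6 measures 2.08 Å (bond order 0.35). There the two breaking bonds have come 71% of their way on the mean; in its class, 158 steps computed alike, the median is 69% and eight of ten lie between 65% and 74%: this step lies inside that span. These steps split at their median reaction energy, +18.8 kcal/mol: the less uphill half has its saddle points at a median of 67%, the other half at 72%: in this class the bonds have come less far at the saddle points of the less uphill steps; this step is of the more uphill half. Beside two other classes computed alike, from the most downhill on, each with its median reaction energy and the median of how far the bonds have come at its saddle points: 274 steps of the kind a retro-Diels-Alder loss of dinitrogen from a 3,6-dihydropyridazine to a diene: -31.5 kcal/mol, 38%; 174 steps of the kind a 6 pi electrocyclic ring closure: -22.7 kcal/mol, 40%; this step's own class, 158 steps: +18.8 kcal/mol, 69%. Of every 100 steps of this step's class 78 have the bond in O5-C4's place further along at the saddle point, 0 the one in C4-C6's place, and in 22 the two are level or no call can be made; in this step O5-C4 is the further along. Within 5 points of the median of this step's class: there lie eight of ten or more of its steps, and so much a next step of the class has to allow for; less far the less uphill that next step is.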